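Question: for the addition of `Br[c:8]1[cH:5][cH:6]o[cH:7]1` to `O=C/[CH:3]=[CH:9]/Cl`, giving `O=C[C@H]1[C@H](Cl)[C@@H]2O[C@H]1C=C2Br`, how high is the barrier, how long are the two new bonds at the saddle point, and where on the path does the saddle point lie?

On seeing the structures, the forecaster pictured a cycloaddition that would pass over one saddle point. The forecaster reasoned that the two ring carbons next to the oxygen would act as the ends of a four-carbon unit, and that the two alkene carbons of the enal would close the ring with them. The forecaster argued that the aldehyde group on C3 should draw electron density out of the alkene, so that C9 should be the poorer end. It reasoned that C9 should therefore bind more tightly to C7 at the saddle point, and that the bond to C3 should trail. Two things were expected to soften this. The forecaster thought that the chlorine on C9 and the bromine on C8 would come near each other and should stretch the contact at that end. The forecaster also thought that the bromine would make the furan a weaker donor. The difference between the two lengths was expected to stay small.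

On the barrier, the forecaster reasoned that the furan would have to give up the stabilisation of its ring on the way up, and that the halogens on both molecules would add some further cost. It expected the endo arrangement to return only a part of that. The forecaster assumed that the addition would release little energy, so that the saddle point should lie about midway along the path.

Now the calculation. The drawn structures show what has to happen: C6-C3 forms, C7-C9 forms, and the reacting atoms form a ring of six at the transition state, which is endo with the enal s-cis. For the names used below, partner A is `Br[c:8]1[cH:5][cH:6]o[cH:7]1`, which bears C5, C6, C7 and C8, and partner B is `O=C/[CH:3]=[CH:9]/Cl`, which bears C3 and C9.

The geometry comes ahead of the energies. At the aldehyde-bearing end, the optimised saddle point has C6-C3 at 2.53 Å at the transition state. On this distance, the forecast of 2.30 Å for C6-C3 is 0.23 Å shorter than the calculated value. At the chlorine-bearing end, the same structure has C7-C9 at 1.88 Å. The forecast of 2.15 Å for C7-C9 is 0.27 Å longer than the calculated value. The difference between the two lengths is therefore larger than the forecaster expected. For scale, the finished adduct shows C6-C3 at 1.59 Å at the product end of the path and C7-C9 at 1.56 Å.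

How much bonding do these distances carry? A convention is needed: by bond order is meant the Wiberg bond order in the IAO basis, by charge the IAO charge, at B3LYP-D3(BJ)/def2-SVP. Bond by bond, C6-C3 stands at 26% of its change in bond order at the transition state, while C7-C9 stands at 60% of its change in bond order. Within the furan skeleton the computed structure has a C5-C8 bond order of 1.49 and a C8-C7 bond order of 1.20. Electrons have also moved between the two molecules, since partner A has given up 0.25 e of charge at the transition state. Over both new bonds, the two forming bonds have made 43% of their change in bond order on average at the transition state. As to the place of the saddle point on the path, the blind forecast that the transition state would be central holds: the saddle point is central.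

The energies remain, and their convention is this: energies are given in electronic energy at ωB97X-D/def2-SVP//B3LYP-D3(BJ)/def2-SVP in the gas phase, unless something else is named, and a barrier is counted from the separated molecules. Across the whole step the calculation finds a reaction energy of -14.6 kcal/mol in electronic energy between the separate, relaxed molecules of the two sides at ωB97X-D/def2-SVP//B3LYP-D3(BJ)/def2-SVP in the gas phase. A breakdown of the climb is available at the level of the geometry: the 18.1 kcal/mol of electronic energy to distort partner A, the 17.5 kcal/mol of electronic energy to distort partner B and the electronic interaction energy of -21.7 kcal/mol between them add up to the barrier of 13.9 kcal/mol in electronic energy above the separated molecules at B3LYP-D3(BJ)/def2-SVP in the gas phase. The value that the question asks for is a barrier in electronic energy above the separated molecules at ωB97X-D/def2-SVP//B3LYP-D3(BJ)/def2-SVP in the gas phase that comes to 17.3 kcal/mol. Against that figure, the blind forecast of 21.0 kcal/mol for the barrier in electronic energy above the separated molecules at ωB97X-D/def2-SVP//B3LYP-D3(BJ)/def2-SVP in the gas phase lies 3.7 kcal/mol over the calculated value.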